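In `C[Si](C)(C)[C@H:4]1[C:9](=O)[CH:2]=[C:7]1C(F)F>>C[Si](C)(C)/[CH:4]=[C:7](/C(F)F)[CH:2]=[C:9]=O`, C9-C4 is the one bond that has to break, and no pair of atoms has to be newly joined. The other changes are changes of order in bonds that already exist. The reactant is a cyclobutenone, a four-membered ring: C9 carries the carbonyl oxygen, C2 carries a hydrogen and is double-bonded to C7, C7 carries the difluoromethyl group, and C4 carries a hydrogen and the trimethylsilyl group. C4 is the saturated ring carbon, joined to C9 and C7, and C9-C4 links it to the carbonyl carbon. Counting the bonds at each carbon gives the rest. C9, left with C2 and its oxygen as partners, needs a second bond to C2: C9-C2 rises to a double bond, and a ketene results. C4, left with C7, its hydrogen and the silicon, needs a second bond to C7: C7-C4 rises to a double bond. Four bonds at C7 and four at C2 then require that C2-C7 drops to a single bond. The ring has become an open chain with the carbons in the sequence C4, C7, C2, C9, and the oxygen stands at its end. The stereocentre at C4 is gone in the product, where the drawn double bond has a geometry of its own: across C7-C4, the trimethylsilyl group stands cis to C2 and trans to the difluoromethyl group. How high is the saddle point that separates the cyclobutenone from the ketene?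

No structure was relaxed in a solvent: each number there rests on single points at the gas-phase geometries and is set against the gas phase; energies are electronic, at B3LYP-D3(BJ)/def2-SVP, the barrier counted from the minimum at the reactant end of the path; 0.5 kcal/mol or less counts as about the same. For this ring opening the calculation gives a barrier of 23.9 kcal/mol in the gas phase. The conductor-like model raises the barrier by 1.1 kcal/mol in acetonitrile and raises it by 0.6 kcal/mol in toluene. SMD raises the barrier by 1.3 kcal/mol in acetonitrile and raises it by 1.0 kcal/mol in toluene. The conductor-like model and SMD lie within 0.5 kcal/mol of each other in the barrier, for each solvent. By charge is meant the IAO charge. The labelled atoms are C4, C9, C2 and C7, the carbons of the drawn cyclobutenone ring: at them C9-C4 breaks, C9-C2 rises to a double bond, C7-C4 rises to a double bond and C2-C7 drops to a single bond. At the transition state the labelled atoms bear 0.20 e more charge, signs aside, than at the reactant end of the path. Take 100 steps computed alike whose labelled atoms bear over 0.10 e more charge, signs aside, at the transition state: acetonitrile in the conductor-like model lowers the barrier in 64 of them, leaves it about the same in 20 and raises it in 16; this step is among the 16 with the higher barrier; in SMD acetonitrile raises this step's barrier.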